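Take the bonds first, in `Cc1cc(=O)oc2cc(O[C@@H]3CCCC[C:7]3=[O:4])ccc12.[IrH+:6]<-1<-2<-3<-4<-5(<-[cH]6[cH]1[cH]2[cH-]4[cH]36)[O:1]CC[NH:5]5C>>Cc1cc(=O)oc2cc(O[C@@H]3CCCC[C@H:7]3[OH:4])ccc12.[Ir+:6]<-1<-2<-3<-45([O:1]CC[N:5]5C)<-[cH-]5[cH]1[cH]4[cH]3[cH]52`: in the drawing C7-H6 and O4-H5 form while Ir6-H6 and N5-H5 break. The neural network potential OrbMol v2 provided geometries and energies. You asked what this step does, and the answer sits in the labels. What happens here is the reduction of a carbonyl group by an iridium hydride and the amine bound beside it. Begin at the metal. At the start Ir6 holds cyclopentadienyl and an amino alkoxide. In that alkoxide, O1 and N5 each sit on Ir6, a chain of two carbons joins them, and N5 also carries a methyl group and H5, while H6 sits on Ir6 itself. The partner is a cyclohexanone: C7 and O4 form its carbonyl group, and the ring carbon beside C7 carries an ether oxygen leading to a methyl coumarin, which stays untouched throughout the drawing. At the end, C7 bears the former H6, O4-H5 is an alcohol group, and Ir6 keeps its ring, O1 and N5, with N5 now stripped of H5. The whole is neutral, as the charges drawn on the metal and on its ring cancel. At the start and at the end the two drawn molecules form one complex.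

The drawing leaves several questions open. Do H6 and H5 travel in lockstep, or does one run ahead? Does either hydrogen take a straight path between its old and new partners? How does the carbonyl group fare along the way, and does the metal tighten its hold on O1 and N5? And how much does the whole passage cost?

Start with the departures. Ir6-H6 is 1.58 Å in the first minimum and 1.93 Å in the transition state. N5-H5 runs from 1.02 Å in the first minimum to 1.17 Å in the transition state. At the transition state the hydride lies nearer to carbon than to the metal but still bridges both, and the proton is on the move. The saddle-point length of O4-H5 is left out, as the method fixes it less well. Now the paths of the travelling hydrogens. The angle Ir6-H6-C7 is 145° at the transition state, and the angle N5-H5-O4 measures 169° at the saddle. Turn to the carbonyl group. At the saddle point O4-C7 comes to 1.33 Å; it is 1.21 Å in the first minimum and 1.42 Å in the second minimum. Then look at the chelate on the metal. Ir6-N5 stands at 2.09 Å at the transition state, against 2.15 Å in the first minimum and 1.94 Å in the second minimum. Ir6-O1 is 2.06 Å in the first minimum, 2.00 Å at the saddle and 1.97 Å in the second minimum. Finally, the arrivals. C7-H6 runs from 1.21 Å in the transition structure to 1.09 Å in the second minimum. In the second minimum O4-H5 is 0.97 Å.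

That leaves the cost. OrbMol v2 approximates ωB97M-V/def2-TZVPD, and a small network taught at that level on like steps corrected its electronic energies. The electronic energies include no zero-point energy, and a hydrogen moves in this step. Values are gas-phase electronic energy, measured from the first minimum. The path crosses a saddle point 22.6 kcal/mol above the start. The start is one located arrangement of the partners, in one conformer, which need not be the lowest. The end lies 6.7 kcal/mol above the start. That leaves 15.9 kcal/mol for the reverse step. This is a single step of the cycle, from a complex treated as already formed.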